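Here is the structure you asked about: `c1([n:9][n:10]([c:8](n1)-[c:5]1[cH:2][nH]c(=O)c(Cl)c1)-[c:6]1[c:7](cnc[cH:1]1)[CH3:4])C(C)C`. Start at the isopropyl group, which sits on a carbon of the triazole ring. Walk along that ring past a bare nitrogen and you reach C8, which carries a pyridone ring through the bond C8-C5; that pyridone holds a chlorine atom, a carbonyl group and a nitrogen bearing hydrogen. The next ring atom is N10, whose other ring neighbour is N9. From N10 the bond N10-C6 leads out to a pyridine ring, with the pyridine nitrogen opposite C6, and that bond is the moving part. The motion is a turn about the bond that joins two aromatic rings, by way of the flat form. Of the four atoms beside the axis, C8 bears an aryl ring, N9 is bare, C7 bears a methyl group and C1 bears a hydrogen.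

The drawing leaves several questions open. Which atoms must slip past which on the way through? How do the ring planes stand at each stage? Which contacts are the tightest at the top? Does the pyridone stay still meanwhile? What does the passage cost, and do the two ends differ in energy? The structures and energies are those of OrbMol v2 (a neural network potential).

Going through the plane brings C8 past C1 and N9 past C7. The angle between the two ring planes is about 60° in the starting form, 5° at the top of the barrier and about 60° in the final form. The dihedral angle C8-N10-C6-C7 is 173° at the top of the barrier. Now take the two edges of the triazole in turn. On the edge where C8 faces C1, the closest contact at the top of the barrier is C5···H1 at 2.31 Å. Where N9 passes C7, N9···H4 closes to 2.53 Å at the top of the barrier. Next come the axis itself and the angle at its foot. N10-C6 reads 1.43 Å at the top of the barrier, against 1.42 Å in the starting form and 1.42 Å in the final form. In the starting form the angle N9-N10-C6 is 121°, at the top of the barrier 120°, in the final form 121°. Then look back along the triazole to the pyridone on C8. A turn about C8-C5 comes with the motion. The potential approximates ωB97M-V with def2-TZVPD.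

Now for the energies. The zero is the starting minimum, in gas-phase electronic energy. The passage crosses a saddle point 8.4 kcal/mol above the start. The path was followed from one starting conformer. The end minus the start is 0.3 kcal/mol, too little to call one the lower. Only this passage was computed, not the one that brings C8 past C7.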